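The forecaster could see two drawn molecules, the drawn product, the bonds that change, and the shape of the transition state; no energy, no length and no bond order lay before it. The furan `Br[c:5]1[cH:6][cH:4]o[cH:7]1` is a ring of five atoms with bromine on C5, flanked by C6 and C7, and the ring oxygen joins C4 and C7. The enone `CC(=O)/[CH:3]=[CH:8]/Cl` carries the acetyl group on C3 and chlorine on C8. In the product `CC(=O)[C@H:3]1[C@H:8](Cl)[C@H:7]2O[C@@H:4]1[CH:6]=[C:5]2Br` C4-C3 forms and C7-C8 forms, while C4-C6, C5-C7 and C3-C8 each become single where a double bond was drawn, and C5-C6 becomes double. The reacting atoms make a ring of six atoms at the transition state, in the exo arrangement, with the acetyl carbonyl group s-cis to the C3-C8 double bond. For the names used below, partner A is `Br[c:5]1[cH:6][cH:4]o[cH:7]1`, which bears C4, C5, C6 and C7, and partner B is `CC(=O)/[CH:3]=[CH:8]/Cl`, which bears C3 and C8.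

The forecaster reasoned that the ring oxygen would feed electron density to the two ends of the furan's four-carbon unit, while the acetyl group was thought to pull density out of the alkene. It reasoned that this pairing should help the reaction, but that the loss of the furan's cyclic stabilisation should keep the barrier above that of an open-chain diene. A moderate barrier was therefore expected. On the lengths, the forecaster argued that the acetyl group would make C8 the electrophilic end of the alkene, and that chlorine should leave this unchanged. The forecaster thought that bromine on C5 would concentrate nucleophilic character on the neighbouring C7, and that C4 would be activated less. The forecaster concluded that C7-C8 should be the short contact at the transition state, and that C4-C3 should stay much longer. Weighing both bonds, the forecaster judged that the transition state would be central.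

The geometry comes before the energies. At the optimised saddle point the contact between the unsubstituted side of the furan and the acetyl-bearing carbon is C4-C3 at 2.35 Å at the transition state, and the forecast of 2.58 Å for C4-C3 is 0.23 Å longer than the calculated value. The other new contact appears as C7-C8 at 1.97 Å; for this bond, the forecast of 2.05 Å for C7-C8 is 0.08 Å longer than the calculated value and counts as a hit. At the far end stand C4-C3 at 1.58 Å at the product end of the path and C7-C8 at 1.56 Å.

How much bonding these distances carry is a question of bond orders, and bond orders are Wiberg bond orders in the IAO basis and charges are IAO charges, at B3LYP-D3(BJ)/def2-SVP. By that measure C4-C3 has covered 33% of the way to its product bond order at the transition state, whereas C7-C8 has covered 55% of the way to its product bond order. Over the pair, the two forming bonds have made 44% of their change in bond order on average. The blind forecast that the transition state would be central holds: the transition state is central.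

The energies need a convention: unless something else is named, an energy here is an electronic energy at ωB97M-V/def2-TZVP on geometries from B3LYP-D3(BJ)/def2-SVP in the gas phase, and a barrier is counted from the separated molecules. The product side is reached with a reaction energy of -15.0 kcal/mol in electronic energy between the separate, relaxed molecules of the two sides at ωB97M-V/def2-TZVP//B3LYP-D3(BJ)/def2-SVP in the gas phase. With the method of the geometries the calculation yields a barrier in electronic energy above the separated molecules at B3LYP-D3(BJ)/def2-SVP in the gas phase that comes to 16.0 kcal/mol. The refined single-point energies lead to a barrier in electronic energy above the separated molecules at ωB97M-V/def2-TZVP//B3LYP-D3(BJ)/def2-SVP in the gas phase that comes to 20.2 kcal/mol. Concerning this height, the blind forecast of 21.0 kcal/mol for the barrier in electronic energy above the separated molecules at ωB97M-V/def2-TZVP//B3LYP-D3(BJ)/def2-SVP in the gas phase lies 0.8 kcal/mol over the calculated value and counts as a hit.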